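A: The forecaster saw the structures, the list of bonds that change, the level and the medium, and it saw no number of the calculation. Here is the step as it was given: `C[C:5]1=[C:8](c2ccco2)[CH2:4][C:7](=O)[O:2][CH2:1]1>>C[C:5]([C:8](c1ccco1)=[CH2:4])=[CH2:1].O=[C:7]=[O:2]`.

B: Read the left side for me.

A: It is a six-membered ring with one oxygen in it. Going round, the ring runs C1, O2, C7, C4, C8, C5 and back to C1. C7 carries the carbonyl oxygen, C5 bears a methyl group and C8 bears a furan ring. C5 and C8 share the ring double bond.

B: And the right side?

A: Carbon dioxide and an open diene. C1-O2 breaks and C4-C7 breaks. O2-C7 rises to a double bond, C4-C8 and C5-C1 each rise to a double bond, and C8-C5 drops to a single bond.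

A: As drawn, from left to right, this step is a retro-hetero-Diels-Alder loss of carbon dioxide from a 3,6-dihydro-2-pyranone to a diene.

B: What height did the forecaster reason toward?

A: The forecaster reasoned that both ring bonds would have to be well stretched before the new pi system paid anything back. It expected conjugation of the furan ring and the methyl group with the growing diene to put the barrier somewhat below that of the unsubstituted parent ring.

B: And the two bonds that have to go?

A: The forecaster reasoned that the polar C1-O2 should break the more readily, since oxygen should leave well. It expected C4-C7 to be the harder bond to break and to stand at the greater stretch of the two.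

B: What shape of saddle point would that give?

A: The forecaster pictured both bonds as partly broken and the new pi bonds as partly formed, and it concluded that the transition state would be central.

B: Then the energies, please.

A: The level is M06-2X/def2-TZVP//B3LYP-D3(BJ)/def2-SVP in the gas phase and the energies are given in electronic energy, unless something else is named; a barrier is counted from the minimum at the reactant end of the path. The step carries a reaction energy in electronic energy between the minima at the two ends of the path at M06-2X/def2-TZVP//B3LYP-D3(BJ)/def2-SVP in the gas phase that comes to 2.1 kcal/mol. The climb itself is a barrier in electronic energy above the minimum at the reactant end of the path at M06-2X/def2-TZVP//B3LYP-D3(BJ)/def2-SVP in the gas phase that comes to 45.5 kcal/mol. The blind forecast of 36.0 kcal/mol for the barrier in electronic energy above the minimum at the reactant end of the path at M06-2X/def2-TZVP//B3LYP-D3(BJ)/def2-SVP in the gas phase came out 9.5 kcal/mol too low.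

B: Take the carbon-carbon bond that goes.

A: The calculation has C4-C7 measuring 1.52 Å at the reactant end of the path, then C4-C7 measuring 1.69 Å at the transition state. The forecast of 2.25 Å for C4-C7 came out 0.56 Å too long.

B: And the carbon-oxygen bond?

A: Here the optimised structures have C1-O2 measuring 1.42 Å at the reactant end of the path, then C1-O2 measuring 2.29 Å at the transition state. The forecast of 2.10 Å for C1-O2 came out 0.19 Å too short.

B: What about the bonding at that saddle point?

A: The bond orders are of Wiberg's kind, in the IAO basis and the charges are IAO charges, at B3LYP-D3(BJ)/def2-SVP. Around the ring the calculation shows a C4-C8 bond order of 1.19 at the transition state, a C5-C1 bond order of 1.54 and an O2-C7 bond order of 1.49. Next comes a C8-C5 bond order of 1.29. The pair that breaks has a C4-C7 bond order of 0.70 and a C1-O2 bond order of 0.23.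

B: How far has each of that pair come?

A: C4-C7 stands at 28% of its change in bond order, and C1-O2 stands at 75% of its change in bond order. On average the two breaking bonds stand at 51% of their change in bond order. The path runs in one stage, and along the path C1-O2 changes before C4-C7. As to the place of the saddle on the path, the blind forecast that the transition state would be central holds: the saddle point is central.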